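`c1ccc2ccc(S([N:1]3[CH2:7][CH2:3][CH:4]([CH2:6][CH2:5]3)[CH2:2]N3CCC(CC3)c3noc4c3ccc(F)c4)(=O)=O)cc2c1`

Start with the neighbours of the ring that moves: N1 carries a sulfonyl group bearing a naphthalene, and C4 carries the methylene C2, which leads to another piperidine with a fluorine-bearing benzisoxazole on its far carbon.

`c1ccc2ccc(S([N:1]3[CH2:7][CH2:3][CH:4]([CH2:6][CH2:5]3)[CH2:2]N3CCC(CC3)c3noc4c3ccc(F)c4)(=O)=O)cc2c1`

The moving part is the ring N1-C5-C6-C4-C3-C7, with both of those groups riding on it. No bond forms or breaks: this is a piperidine ring leaving its chair. Look first at the side arm on C4. The chair is the one in which C2 on C4 is axial. The source of both energies and geometries is OrbMol v2, a neural network potential.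

The forecaster read the drawing and reasoned as follows. The forecaster took the ring to start in its less favoured chair, with C2 axial on C4 and pressing against axial hydrogens across the ring, and thought that this strain, already present at the start, would ease as C2 tilted outward on the way to the crest, trimming the barrier compared with an equatorial start. The sulfonyl group drew on the lone pair of N1 and left that corner weakly pyramidal, and the forecaster reasoned that the torsions about N1 were softer than those about a carbon centre, so that a single soft corner would put the crest below that of a plain carbon ring. The eclipsing at the crest was placed around C3-C4 and C4-C6. The sulfonyl group was pictured as turning to keep its oxygens away from the hydrogens on C5 and C7 at little cost, and the distant piperidine and benzisoxazole were treated as spectators, adding only some noise by folding towards the naphthalene. Weighing all this, the forecaster settled on a barrier somewhat below that of the carbon ring.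

Now the calculation. The ring begins as a chair and ends as a boat-like form. Readings at each point follow the ring along the path, starting at the nitrogen. The total of the bond angles around N1 reads 359° at the top, against about 345° in the chair and about 360° in the boat-like form. In the chair the ring's puckering amplitude is 0.54 Å, at the top 0.58 Å, in the boat-like form 0.71 Å.

The measure is gas-phase electronic energy, from the first minimum. The whole step takes a climb of 3.9 kcal/mol to the saddle point. The path began from one starting conformer. For the barrier the guess came to 8.5 kcal/mol, 4.6 kcal/mol too high. The end minus the start is 0.2 kcal/mol, too little to call one the lower. The potential imitates ωB97M-V with def2-TZVPD. Whether this chair is the lower of the two was not computed. The step ends before the inverted chair, which was left out.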